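`O=[N+]([O-])c1ccc([C:7]2=[CH:2][C:3](=O)[C@H:9]2Cl)cc1`

Start with the groups as drawn. C9 carries a chlorine and one hydrogen and is a stereocentre. C3, bonded to C9, is a carbonyl carbon with its oxygen. C7, the other neighbour of C9, carries the aryl group: a benzene ring with a nitro group para to the point of attachment. C2 carries one hydrogen and links C3 to C7.

The starting material, `O=C1C=C(c2ccc([N+](=O)[O-])cc2)[C@@H]1Cl`, is a four-membered ring ketone with one carbon-carbon double bond in the ring. Its chlorine and its aryl group sit on neighbouring ring carbons. One molecule goes in and one molecule of the same formula comes out, with nothing added and nothing lost. The labelled reaction is `O=[N+]([O-])c1ccc([C:7]2=[CH:2][C:3](=O)[C@H:9]2Cl)cc1>>O=[N+]([O-])c1ccc(/[C:7]([CH:2]=[C:3]=O)=[CH:9]/Cl)cc1`.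

The ring opens at one place: C3-C9 breaks, and no new bond forms between atoms that were apart. The other three bonds stay in place and change their order. C3-C2 rises to a double bond. C7-C9 rises to a double bond. C2-C7 drops to a single bond.

The product, `O=[C:3]=[CH:2]/[C:7](=[CH:9]\Cl)c1ccc([N+](=O)[O-])cc1`, is an open chain with the benzene ring as its one ring. Each group stays on its carbon. The oxygen stays on C3, now the central carbon of a ketene. The hydrogen stays on C2, the ketene's other carbon, and C2 joins the ketene to C7. The aryl group, its nitro group still para, stays on C7, now an alkene carbon with no hydrogen. The chlorine and the hydrogen stay on C9, now the end carbon of the chain and no longer a stereocentre. The new alkene has a geometry of its own: as drawn, the chlorine and the aryl group lie on opposite sides of it, and the chlorine shares its side with C2.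

A card of this reaction's class is counted over 59 reactions that we have computed ourselves, each with a path that joins its two ends; each is, as drawn, an electrocyclic ring opening of a cyclobutenone to a vinylketene; all of them are computed here along the path that forms the new stereogenic double bond in the (E) form, and have an aryl or hetaryl group as their varied group. At ωB97M-V/def2-TZVP//B3LYP-D3(BJ)/def2-SVP in the gas phase, all energies are electronic; a barrier counts from the minimum at the reactant end of the path. The card's median barrier is 29.2 kcal/mol, and eight of ten of its barriers lie between 24.1 kcal/mol and 37.2 kcal/mol. How far such an estimate carries, the members show: left out in turn and given the median of the others, they are missed by 4.5 kcal/mol on the mean; for 20% of them the estimate lies within two kcal/mol. For this reaction the estimate, the median of the other members, is 29.1 kcal/mol. Its calculated barrier is 34.5 kcal/mol. Against the card's middle eight tenths this barrier lies inside the span. The estimate is 5.4 kcal/mol too low; this miss is larger than the card's mean error, 4.5 kcal/mol. At the saddle point, C3-C9: between 2.11 Å and 2.17 Å in eight of ten of the card's reactions, 2.13 Å by the card's estimate, 2.15 Å in the calculation. As judged by how far its bonds have changed, the saddle point is late.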